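What the forecaster could see was a pair of drawn structures, the bonds that change, the level and the medium; what it could not see was any number of the calculation. The structures themselves are plain enough. In the naming used below, partner A is `[CH2:4]=[CH:1][C:6](=[CH2:5])Cl`, which bears C1, C4, C5 and C6, and partner B is `[CH2:9]=[C:8]1CCOC1=O`, which bears C8 and C9. The whole step reads `Cl[C:6]([CH:1]=[CH2:4])=[CH2:5].O=C1OCC[C:8]1=[CH2:9]>>O=C1OCC[C@@:8]12[CH2:5][C:6](Cl)=[CH:1][CH2:4][CH2:9]2`. In partner A the chlorine stands on C6, an inner carbon of the four-carbon chain, and both chain ends, C4 and C5, are methylene groups. In partner B the methylene C9 is joined by a double bond to C8, a member of the five-membered lactone ring that also bears the carbonyl carbon. The bonds C4-C9 and C5-C8 form, and C8 thereby becomes the shared atom of two rings in the product `O=C1OCC[C@]12CCC=C(Cl)C2`. The reacting atoms make up a ring of six atoms at the transition state, and the arrangement treated is the exo one.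

From these structures the forecaster reasoned toward four quantities. It reasoned that C9 would be the open and more electrophilic end of the double bond, so that the contact from C4 should be the shorter of the two at the transition state. The forecaster thought that C8 would be the less electrophilic and the more shielded carbon, so that its contact with C5 should be the longer one. For the barrier, the forecaster argued that the chlorine on an inner carbon would help little, and it reasoned that the two substituents on C8 would raise the cost of approach. On the look of the transition state, the forecaster judged that the two unequal lengths should mark a central one.

The geometry comes before any energy. The optimised saddle point carries a single imaginary frequency of 457i cm-1, and the path has a single stage. At this point the structure has a C4-C9 distance of 2.11 Å at the transition state. On this contact, the forecast of 2.15 Å for C4-C9 was 0.04 Å too long, which counts as a hit. The other forming bond shows a C5-C8 distance of 2.46 Å. The forecast of 2.50 Å for C5-C8 was 0.04 Å too long, which counts as a hit. For reference, the path ends with a C4-C9 distance of 1.55 Å at the product end of the path and a C5-C8 distance of 1.56 Å.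

How much bonding stands behind these distances is a separate question, and it needs a convention: the charges are IAO charges and the bond orders are of Wiberg's kind, in the IAO basis, at B3LYP-D3(BJ)/def2-SVP. By that analysis the saddle point has a C4-C9 bond order of 0.44 at the transition state and a C5-C8 bond order of 0.26. Expressed as progress, the two forming bonds have made 36% of their change in bond order on average. Regarding the position along the path, the blind forecast that the transition state would be central does not hold: this is an early transition state. The exchange of charge between the two molecules is also available: partner A has given up 0.05 e of charge at the transition state, and partner B has taken up 0.05 e of charge at the transition state.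

The energies remain. One convention covers them: unless something else is named, an energy here is an electronic energy at ωB97M-V/def2-TZVP on geometries from B3LYP-D3(BJ)/def2-SVP in the gas phase, and a barrier is counted from the separated molecules. The product side is reached with a reaction energy of -48.0 kcal/mol in electronic energy between the separate, relaxed molecules of the two sides at ωB97M-V/def2-TZVP//B3LYP-D3(BJ)/def2-SVP in the gas phase. At the level of the geometries a decomposition of the climb is at hand, in which the 19.3 kcal/mol of electronic energy to distort partner A, the 10.1 kcal/mol of electronic energy to distort partner B and the electronic interaction energy of -19.8 kcal/mol between them add up to the barrier of 9.6 kcal/mol in electronic energy above the separated molecules at B3LYP-D3(BJ)/def2-SVP in the gas phase. What that decomposition shows applies to that level alone. With the single-point energies the calculation arrives at a barrier in electronic energy above the separated molecules at ωB97M-V/def2-TZVP//B3LYP-D3(BJ)/def2-SVP in the gas phase that comes to 16.6 kcal/mol. Against this value, the blind forecast of 20.5 kcal/mol for the barrier in electronic energy above the separated molecules at ωB97M-V/def2-TZVP//B3LYP-D3(BJ)/def2-SVP in the gas phase was 3.9 kcal/mol too high.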